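Study notes on one step, drawn out: `c1ccc([C:3]#[N+:4][CH2-:5])cc1.FC(F)C[C:1]#[CH:8]>>FC(F)C[C:1]1=[CH:8][CH2:5][N:4]=[C:3]1c1ccccc1`. As drawn, from left to right, this step is a 1,3-dipolar cycloaddition of a nitrile ylide to an alkyne. On the ylide `[CH2-:5][N+:4]#[C:3]c1ccccc1`, a phenyl ring sits directly on C3, the nitrile carbon. N4 is the central atom and carries the formal positive charge, and C5 is a methylene end with two hydrogens and the formal negative charge. The alkyne `[CH:8]#[C:1]CC(F)F` has its triple bond between C1 and C8. C8 is the terminal carbon and bears one hydrogen. C1 is the internal carbon and bears a methylene link, and that methylene carries a difluoromethyl group, which puts both fluorines on the second carbon out from C1. Two bonds form: C3-C1 joins the phenyl-bearing carbon to the substituted alkyne carbon, and C5-C8 joins the methylene end to the terminal alkyne carbon. C1-C8 is a triple bond in the alkyne and a double bond in the product, and the carbon-nitrogen triple bond of the ylide is drawn double there. New in `FC(F)C[C:1]1=[CH:8][CH2:5][N:4]=[C:3]1c1ccccc1` is a five-membered ring holding one nitrogen, with no formal charges left: C3 bears the phenyl ring, C1 the side chain, C8 its hydrogen and C5 its two hydrogens. In this class two molecules meet at the saddle point; its barriers here are measured from the separated molecules, at B3LYP-D3(BJ)/def2-SVP, gas phase, on that level's own geometries and harmonic frequencies. Zero-point energy is what a molecule's vibrations keep at absolute zero; a barrier takes in its change from starting point to saddle point. This step's barrier: 4.7 kcal/mol in electronic energy, 5.4 kcal/mol with zero-point energy; the correction is +0.7 kcal/mol. 167 steps of the class are counted: their median correction is +0.9 kcal/mol, and four of five run from +0.5 kcal/mol to +1.2 kcal/mol; this step's correction lies inside that range. For a further step of the class: its electronic barrier plus 0.9 kcal/mol, margin 0.4 kcal/mol: enough in at least four of five counted steps. For this step the sum is 5.6 kcal/mol, the computed barrier 5.4 kcal/mol: a gap of 0.2 kcal/mol, inside the margin.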